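I look at `C[C:6](C(O)(O)[CH:5](O)[OH:4])=[O:2]>>C[CH:6](C(O)(O)[C:5](O)=[O:4])[OH:2]` and retell what somebody saw who had the structures alone. The forecaster thought at once of a hydride shift coupled to a proton shift, both in one motion. The forecaster pictured a six-membered arrangement of the reacting atoms, and it thought that the carbon between C5 and C6 would keep the two ends close.

Let me check the drawing myself. The reactant is `C[C:6](=[O:2])C(O)(O)[CH:5](O)[OH:4]`. C5 bears H5, a hydroxyl group and O4, and O4 bears H4. C6 bears a methyl group and is doubly bonded to O2. The product is `C[CH:6]([OH:2])C(O)(O)[C:5](=[O:4])O`. So four bonds to hydrogen change. C5-H5 breaks. C6-H5 forms. O4-H4 breaks. O2-H4 forms. C6-O2 drops to a single bond. C5-O4 rises to a double bond. The ring of reacting atoms counts six: C5, H5, C6, O2, H4, O4. Good. I commit to that.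

Now the forecaster's reasons. The forecaster reasoned that the two hydroxyl groups on C5 would push the hydride out, and it thought that their lone pairs would steady the positive character growing on C5. The forecaster judged C6 to be a reasonably willing acceptor, and it thought that O2 would take up H4 readily as the hydride arrives. On the barrier, the forecaster argued that a hydride shift between carbons should cost distortion even in a ring of this size. It reasoned that the proton relay should keep the cost under that of an unassisted shift. On the position, the forecaster expected a release of energy in the step. It inferred that the saddle point should come before the midpoint, with C5-H5 only moderately stretched and C6-H5 still long.

That is the forecast. Now the saddle point itself. I ask for the geometry. The calculation gives C5-H5 at 1.55 Å and O4-H4 at 1.11 Å and C6-H5 at 1.47 Å and O2-H4 at 1.38 Å at the transition state. Both hydrogens sit between their two partners in the ring.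

Next question: how far has each bond come? A convention is needed for that: charges are IAO charges and bond orders are Wiberg bond orders in the IAO basis, at B3LYP-D3(BJ)/def2-SVP on the data set's geometries. For the hydride, the calculation gives a bond order of 0.37 for C5-H5 at the transition state and a bond order of 0.43 for C6-H5. For the proton, it gives a bond order of 0.54 for O4-H4 and a bond order of 0.31 for O2-H4. In shares of the change: C5-H5 stands at 59% of its change in bond order, and C6-H5 stands at 47% of its change in bond order. On the proton's two bonds: O4-H4 and O2-H4 are about equally far along at the transition state. Hydride against proton on the breaking side: C5-H5 is further along than O4-H4 at the transition state. The overall measure comes next: on average the four forming and breaking bonds stand at 44% of their change in bond order at the transition state.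

What of the two carbon-oxygen bonds? The calculation gives a bond order of 1.39 for C6-O2 and a bond order of 1.27 for C5-O4. And is the moving H5 charged? The calculation puts -0.02 e on H5, beside 0.34 e on H4.

Now the energies. The convention: unless something else is named, an energy here is an electronic energy at B3LYP-D3/TZVP in the gas phase, and a barrier is counted from the reactant as the data set optimised it on its own. The RGD1 data set gives the energies, at B3LYP-D3/TZVP; ours, on the set's geometries, are the bond orders and charges, at B3LYP-D3(BJ)/def2-SVP; the set assigned the saddle point to this reaction with a trained classifier, and it reports no path followed from it at a DFT level. The data set lists this step in the opposite direction: the side told here as the reactant is the one that it lists as the product, and the barrier told here is counted from the data set's own energies of the saddle point and of that side.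

How high is the climb? The calculation gives a 58.7 kcal/mol barrier in electronic energy at B3LYP-D3/TZVP in the gas phase (above the reactant as the data set optimised it on its own). Between the two sides it gives a reaction energy of -6.6 kcal/mol in electronic energy at B3LYP-D3/TZVP in the gas phase (between the molecules of the two sides, each as the data set optimised it on its own). For the way back it gives a reverse barrier of 65.4 kcal/mol in electronic energy at B3LYP-D3/TZVP in the gas phase (above the product as the data set optimised it on its own).

Now I go item by item. On the barrier: the blind forecast of 31.0 kcal/mol for the barrier in electronic energy at B3LYP-D3/TZVP in the gas phase (above the reactant as the data set optimised it on its own) lies 27.7 kcal/mol under the calculated value. On the breaking bond of the hydride: the blind forecast of 1.32 Å for C5-H5 at the transition state is 0.23 Å shorter than the calculated value. On its forming bond: the forecast of 1.44 Å for C6-H5 is 0.03 Å shorter than the calculated value and counts as a hit. On where the saddle point lies: the blind forecast that the transition state would be early does not hold: the saddle point is central.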